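How high is the barrier of the step `C[S@@:3](=[O:9])[C:7](C)(C(C#N)C#N)[CH3:4]>>C[S:3][OH:9].C[C:7](C(C#N)C#N)=[CH2:4]` in two kinds of calculation, and what does that give for a next step of its class? As drawn, from left to right, this step is a sulfoxide syn elimination. In the reactant, S3 bears a methyl group, the oxygen O9 and C7, and O9 is drawn doubly bonded to S3, a stereocentre as drawn. C7 holds no hydrogen: beside S3 it carries the methyl carbon C4, a second methyl group and a dicyanomethyl group, whose carbon holds one hydrogen and two cyano groups. H4 is one of the three hydrogens on C4. H4-O9 forms, while H4-C4 and C7-S3 break. C4-C7 rises to a double bond. The alkene product has C4 as a methylene end, and C7 now bears that double bond, a methyl group and the dicyanomethyl group. In the other product, S3 bears its methyl group and a single bond to O9, and O9 now bears the former H4. Geometries from B3LYP-D3(BJ)/def2-SVP; on them electronic energies in the gas phase, barriers from the reactant at its lowest located minimum. The barrier of this step: 23.9 kcal/mol at B3LYP-D3(BJ)/def2-SVP; 35.2 kcal/mol at ωB97M-V/def2-TZVP; the move, +11.3 kcal/mol. Computed alike, 121 steps of its class show a median move of +12.1 kcal/mol; eight of ten of those steps lie between +10.0 kcal/mol and +14.5 kcal/mol: this step lies inside that span. For a next step computed alike, put the ωB97M-V/def2-TZVP barrier at the B3LYP-D3(BJ)/def2-SVP barrier plus the class's median, allowance 2.4 kcal/mol: eight of ten or more of the counted steps lay inside. This step's own barriers, 23.9 kcal/mol at B3LYP-D3(BJ)/def2-SVP and 35.2 kcal/mol at ωB97M-V/def2-TZVP, differ by 11.3 kcal/mol; the median puts the sum at 36.0 kcal/mol, a distance of 0.8 kcal/mol: within the allowance. This step belongs to the 121 steps counted.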